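`C[C:5]([CH:2]=[CH2:8])=[CH2:9].N#C/[CH:4]=[CH:1]/Cl`

Two carbon-carbon bonds have to form, C8-C1 and C9-C4, and each joins a methylene end of one molecule to an alkene carbon of the other. Four further bonds change their order in the same step: C2-C5 rises to a double bond, while C8-C2, C5-C9 and C1-C4 each drop to a single bond. No bond breaks outright.

One partner is the diene `C[C:5]([CH:2]=[CH2:8])=[CH2:9]`, an open chain of four carbons that runs C8, C2, C5, C9. Its two double bonds end in the unsubstituted methylene carbons C8 and C9. C2 bears one hydrogen, and C5 bears a methyl group, the one substituent on the chain. The other partner is the alkene `N#C/[CH:4]=[CH:1]/Cl`, which has one hydrogen on each of its two carbons. C1 also carries a chlorine atom and C4 a cyano group, and these two groups stand trans across the double bond. C8 is thus joined to the chlorine-bearing carbon, and C9 to the cyano-bearing carbon. At the transition state the reacting atoms form a ring of six atoms, and the path is endo.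

The product is `C[C:5]1=[CH:2][CH2:8][C@@H:1](Cl)[C@H:4](C#N)[CH2:9]1`, a cyclohexene with a six-membered carbon ring. The methyl group stays on C5, which is now an alkene carbon of the ring alongside C2. C8 and C9 are now ring methylene carbons. The chlorine atom stays on C1 and the cyano group on C4, and these neighbouring ring carbons are both stereocentres. One ring carbon, C9, separates the cyano-bearing C4 from the methyl-bearing C5, while two ring carbons, C8 and C2, separate the chlorine-bearing C1 from C5.

This reaction's class has a card, which rests on 49 reactions of our own computing; each is, as drawn, a Diels-Alder reaction, and has a path that joins its two ends; all of them are computed here along the path that puts the dienophile's carbonyl, cyano or nitro group endo (under the diene, towards its two inner carbons) and places the carbon that bears it 1,3 to the diene's substituted carbon on the new ring, and pair a 2-substituted open-chain diene with an (E)-1,2-disubstituted alkene. Energies are electronic energies at ωB97M-V/def2-TZVP//B3LYP-D3(BJ)/def2-SVP in the gas phase; a barrier counts from the separated molecules. From 15.5 kcal/mol to 25.4 kcal/mol run the middle eight tenths of the card's barriers; the median of all is 19.3 kcal/mol. As an estimate for a member left out, the median of the others has a mean absolute error of 3.1 kcal/mol; for 37% of the members it lies within two kcal/mol. Left out in its turn, this reaction is given 19.3 kcal/mol. The calculation gives a barrier of 20.0 kcal/mol. That lies inside the span of the card's middle eight tenths. The estimate came out 0.7 kcal/mol too low, a miss smaller than the card's mean error of 3.1 kcal/mol. At the saddle point, for C8-C1 eight of ten of the card's reactions have 2.07 Å to 2.22 Å, the card estimates 2.15 Å, and the calculation gives 2.20 Å; for C9-C4 eight of ten of the card's reactions have 2.24 Å to 2.47 Å, the card estimates 2.33 Å, and the calculation gives 2.32 Å. The saddle point is early, judged by how far the bond changes have come.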